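`C[CH:3]=[N+:1]=[N-:2].CS(=O)(=O)[C:4]#[N:7]>>CS(=O)(=O)[C:4]1=[N:7][N:2]=[N:1][C@@H:3]1C`

`C[CH:3]=[N+:1]=[N-:2].O=S(=O)(c1ccc(Cl)cc1)[C:4]#[N:7]>>C[C@@H:3]1[N:1]=[N:2][N:7]=[C:4]1S(=O)(=O)c1ccc(Cl)cc1`

One class holds both reactions shown: taken from left to right as drawn, either one is a 1,3-dipolar cycloaddition of a diazo compound to a cyano group.

Both reactions share one left-hand partner, the diazo compound `C[CH:3]=[N+:1]=[N-:2]`. Its C3 carries a hydrogen and a methyl group and is doubly bonded to N1, which is doubly bonded to N2; N1 bears a formal positive charge and N2 a formal negative charge. The second left-hand partner holds a cyano group, with a triple bond C4-N7, and C4 is bonded to a sulfur atom bearing two oxygen atoms. On the right-hand side of each reaction stands a single neutral molecule with a five-membered ring of C3, N1, N2, N7 and C4. Two bonds form, C3-C4 and N2-N7, and these close the ring. C3-N1 drops to a single bond, and the triple bond C4-N7 becomes a double bond. No pair of atoms loses its bond entirely. The one group that is changed stands on the sulfur atom: a methyl group in the methyl member, and in the 4-chlorophenyl member a 4-chlorophenyl group, bonded through the ring carbon opposite the chlorine. The methyl group on C3 is a separate group, present in both members. On both sides of both reactions the sulfur atom lies between the changed group and C4. The changed group therefore sits further off, neither on an atom whose bonds change nor next to one.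

The structures of reactants and products were optimised once, in the gas phase, and both media use them; two reaction energies within 1.0 kcal/mol of each other are too close to call; otherwise the more negative one is named as the lower; only the medium changes; the reaction energies stay electronic and at B3LYP-D3(BJ)/def2-SVP; for both members the reaction energy is taken between the separate, relaxed molecules of the two sides, right-hand side less left-hand side. The reaction energies in the gas phase are -27.0 kcal/mol (the methyl member) and -25.9 kcal/mol (the 4-chlorophenyl member): a difference of 1.1 kcal/mol, and the methyl member lies lower. For the reaction energy in a conductor-like polarizable continuum model of toluene the calculation returns -27.0 kcal/mol for the methyl member and -26.5 kcal/mol for the 4-chlorophenyl member; neither is named as the lower, since 0.5 kcal/mol is too close to call. Run the 4-chlorophenyl member's reaction forwards and the methyl member's backwards, on paper: the energy of that exchange is the 4-chlorophenyl member's reaction energy less the methyl member's. Between the gas phase and the conductor-like model of toluene the shifts in reaction energy are 0.0 kcal/mol for the methyl member, -0.6 kcal/mol for the 4-chlorophenyl member; the difference was +1.1 kcal/mol and becomes +0.5 kcal/mol: a change of 0.6 kcal/mol. For 50 counted pairs from 40 reactions of the class, one reaction energy shifts by 0.7 kcal/mol and a pair's difference by 0.5 kcal/mol (median sizes); in eight pairs out of ten the difference changes by 1.3 kcal/mol at most; of 41 pairs with a lower member in the gas phase, that member is still the lower in the conductor-like model of toluene in 32, the other one in none, and the call is too close in 9; this pair was itself counted for the class. If a pair is a new one of this class, take the difference as it stands in the gas phase and use that value in the conductor-like model of toluene: eight pairs out of ten stay within 1.3 kcal/mol; of the 41 ranked pairs the ranking survives in 32; for a single reaction energy the median shift is 0.7 kcal/mol: above a difference's 0.5 kcal/mol, yet under twice that; what is measured is the change of medium, not the error of the continuum model. In this pair the difference changes by 0.6 kcal/mol, within the rule's 1.3 kcal/mol; and a ranking is possible in the gas phase (the methyl member lower) but not in the conductor-like model of toluene.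

How often such an estimate holds was counted on some computed cases of the class; for further cases it may hold less often.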